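`C=C[N:1]=[N+:5]=[N-:2].CC[C:4](C)=[CH2:3]`

The ring of reacting atoms at the saddle point has five members, N1, N5, N2, C3 and C4, and the reaction that brings them into it is `C=C[N:1]=[N+:5]=[N-:2].CC[C:4](C)=[CH2:3]>>C=C[N:1]1[N:5]=[N:2][CH2:3][C@:4]1(C)CC`.

As drawn, from left to right, this step is a 1,3-dipolar cycloaddition of an azide to an alkene.

Which molecules meet? On the left stand the azide `C=C[N:1]=[N+:5]=[N-:2]` and the alkene `[CH2:3]=[C:4](C)CC`. The azide is a chain of three nitrogens, N1, N5 and N2. N5, in the middle of the chain, carries a formal positive charge, and N2, at its free end, carries a formal negative charge. The alkene has its double bond between C3, a methylene end, and C4.

Which bonds are new? Two bonds form, and each joins an end of the nitrogen chain to an end of the double bond. N1-C4 forms. N2-C3 forms. The chain and the alkene are then linked at both ends, and a ring closes through all three nitrogens and both carbons.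

What becomes of the bonds that were there? N1-N5 drops to a single bond. C4-C3 drops to a single bond. N5-N2 is drawn as a double bond on both sides of the arrow. Both formal charges are gone from the drawing of the product, `C=CN1N=NC[C@]1(C)CC`.

What does this step bear at its reacting atoms? N1 carries a vinyl group, whose carbon-carbon double bond stands right next to N1 and takes no part in the bond changes as drawn. N5 and N2 carry no group at all. C4 carries a methyl group and an ethyl group. C3 carries two hydrogens and no other group. The nitrogen with the vinyl group thus bonds to the carbon with the two alkyl groups, and the bare end of the chain bonds to the methylene end. In the product, C4 has four different neighbours: N1, C3, the methyl group and the ethyl group. It is drawn as a stereocentre.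

Where on its path does the saddle point of this step lie, and where does that place the step among its like?

Counted from the complex of the two partners, the energies are electronic, at B3LYP-D3(BJ)/def2-SVP in the gas phase; how far a bond has come is measured by the share made of its change in Wiberg bond order from end to end of the path. 18.7 kcal/mol is the barrier, -22.4 kcal/mol the reaction energy. The saddle point in numbers: N1-C4 2.23 Å (bond order 0.27) and N2-C3 2.10 Å (bond order 0.39).

The 434 steps of its class, computed alike, have a median of 35% for how far the two forming bonds have come at the saddle point, and eight of ten lie between 26% and 39%; here it is 34% on the mean: this step lies inside that span. These steps split at their median reaction energy, -21.0 kcal/mol: the more downhill half has its saddle points at a median of 34%, the other half at 37%: in this class the bonds have come less far at the saddle points of the more downhill steps; this step is of the more downhill half. Three classes, computed alike and ordered by their median reaction energies, each with that median and, behind it, the median of how far the bonds have come at its saddle points: a Diels-Alder reaction, 3,848 steps: -34.9 kcal/mol, 35%; this step's class, 434 steps: -21.0 kcal/mol, 35%; a retro-hetero-Diels-Alder loss of carbon dioxide from a 3,6-dihydro-2-pyranone to a diene, 409 steps: -0.4 kcal/mol, 53%. In this step's class the bonds have come within 9 points of the class's median in eight of ten or more of the steps: so much to allow for on a next step of the class; less far the more downhill that next step is.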